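`F[C:8]([CH:5]=[CH2:1])=[CH2:3].Fc1ccc(C[CH:9]=[O:2])cc1`

Fluorine sits on C8 of the diene, between C5 and the methylene end C3. C1, the other methylene end, is bonded to C5. On the aldehyde, C9 carries the oxygen O2, one hydrogen and a methylene link to a para-fluorophenyl ring.

The drawn reaction is `F[C:8]([CH:5]=[CH2:1])=[CH2:3].Fc1ccc(C[CH:9]=[O:2])cc1>>Fc1ccc(C[C@H:9]2[CH2:1][CH:5]=[C:8](F)[CH2:3][O:2]2)cc1`.

The step drawn here, read from left to right, is a hetero-Diels-Alder reaction of a diene with a heterodienophile.

C1-C9 and C3-O2 form. C5-C8 rises to a double bond. C1-C5, C8-C3 and C9-O2 each drop to a single bond. So a ring closes from O2, C9, C1, C5, C8 and C3: six atoms.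

How high should the climb be, from the structures alone? The forecaster reasoned that the carbonyl was an unactivated partner. It argued that a benzyl group would neither strongly withdraw nor donate, and that no acid or metal was there to polarize the oxygen. The forecaster judged that the fluorine on C8 would neither raise nor lower the diene's reactivity by much. The forecaster thought the para-fluorophenyl group would be a spectator. It expected a climb somewhat above an all-carbon case because the carbon-oxygen pi bond would be strong.

And the end of the step? The forecaster reasoned that two pi bonds would be traded for two sigma bonds. It expected a moderately downhill step, since one lost pi bond would be a carbonyl and the gain in a cyclic ether should be smaller than in a carbocycle.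

For the energies below, unless the sentence names something else, read every energy as electronic energy at ωB97M-V/def2-TZVP on geometries from B3LYP-D3(BJ)/def2-SVP in the gas phase and every barrier as measured from the separated molecules. The calculation finds a barrier of 27.6 kcal/mol above the separated molecules, in electronic energy at ωB97M-V/def2-TZVP//B3LYP-D3(BJ)/def2-SVP in the gas phase. The blind forecast of 27.0 kcal/mol for the barrier in electronic energy above the separated molecules at ωB97M-V/def2-TZVP//B3LYP-D3(BJ)/def2-SVP in the gas phase came out 0.6 kcal/mol too low, which counts as a hit.

Where does the count begin? A second zero lies at the complex, which carries a barrier of 30.9 kcal/mol above the complex of the two partners, in electronic energy at ωB97M-V/def2-TZVP//B3LYP-D3(BJ)/def2-SVP in the gas phase. The two zeros can also be set apart at the level of the geometries. Counted from the complex of the two partners the barrier in electronic energy at B3LYP-D3(BJ)/def2-SVP in the gas phase is 5.1 kcal/mol higher than counted from the separated molecules. The depth of the complex is no sharp number here: in a double-zeta basis close partners borrow each other's basis functions, and that lowers both the complex and the transition state by a few kcal/mol against the separated molecules.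

How far does the answer depend on the method, with the geometries kept? The barrier in electronic energy above the separated molecules in the gas phase, always with the saddle point and the minima on both sides as optimised at B3LYP-D3(BJ)/def2-SVP, comes to 20.1 kcal/mol at B3LYP-D3(BJ)/def2-SVP, 30.8 kcal/mol at B3LYP/6-31G(d), 19.5 kcal/mol at B3LYP-D3(BJ)/6-31G(d), 23.3 kcal/mol at M06-2X/6-31G(d) and 27.6 kcal/mol at ωB97M-V/def2-TZVP. Taking the shifts one at a time, going from B3LYP-D3(BJ)/def2-SVP to B3LYP/6-31G(d)//B3LYP-D3(BJ)/def2-SVP, in electronic energy in the gas phase, raises the barrier, counted from the separated molecules, by 10.7 kcal/mol. Next, going from B3LYP-D3(BJ)/def2-SVP to B3LYP-D3(BJ)/6-31G(d)//B3LYP-D3(BJ)/def2-SVP, in electronic energy in the gas phase, moves the barrier, counted from the separated molecules, by 0.6 kcal/mol: the two values count as about the same. Then, going from B3LYP-D3(BJ)/def2-SVP to M06-2X/6-31G(d)//B3LYP-D3(BJ)/def2-SVP, in electronic energy in the gas phase, raises the barrier, counted from the separated molecules, by 3.2 kcal/mol.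

The medium comes last. With acetonitrile, the barrier, counted from the separated molecules, rises by 1.6 kcal/mol on the way from the gas phase into a conductor-like polarizable continuum model of acetonitrile, at B3LYP-D3(BJ)/def2-SVP, in electronic energy, and the barrier, counted from the separated molecules, rises by 1.2 kcal/mol on the way from the gas phase into the SMD (solvation model based on density) continuum model of acetonitrile, at B3LYP-D3(BJ)/def2-SVP, in electronic energy. With toluene, the barrier, counted from the separated molecules, moves by 0.9 kcal/mol on the way from the gas phase into a conductor-like polarizable continuum model of toluene, at B3LYP-D3(BJ)/def2-SVP, in electronic energy: the two values count as about the same, and the barrier, counted from the separated molecules, rises by 1.1 kcal/mol on the way from the gas phase into the SMD (solvation model based on density) continuum model of toluene, at B3LYP-D3(BJ)/def2-SVP, in electronic energy.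

Where does the step lead? The path ends with a reaction energy of -19.3 kcal/mol between the minima at the two ends of the path, in electronic energy at ωB97M-V/def2-TZVP//B3LYP-D3(BJ)/def2-SVP in the gas phase. The geometry level returns a reaction energy of -18.3 kcal/mol between the minima at the two ends of the path, in electronic energy at B3LYP-D3(BJ)/def2-SVP in the gas phase. The separate molecules give a reaction energy of -27.1 kcal/mol between the separate, relaxed molecules of the two sides, in electronic energy at ωB97M-V/def2-TZVP//B3LYP-D3(BJ)/def2-SVP in the gas phase. As for the energy of the whole step, the blind forecast of -20.0 kcal/mol for the reaction energy in electronic energy between the separate, relaxed molecules of the two sides at ωB97M-V/def2-TZVP//B3LYP-D3(BJ)/def2-SVP in the gas phase came out 7.1 kcal/mol too high.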